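`c1([CH:8](c2ccc(cc2)O)[CH:9]2[CH2:1][CH2:3][C:7]([Br:4])([Br:5])[CH2:2][CH2:6]2)ccc(cc1)O`

Two phenol rings, each with its hydroxyl group opposite its link, are bonded to the same carbon, C8, and C8 is bonded in turn to C9 of a cyclohexane ring: `c1([CH:8](c2ccc(cc2)O)[CH:9]2[CH2:1][CH2:3][C:7]([Br:4])([Br:5])[CH2:2][CH2:6]2)ccc(cc1)O`. The step is a cyclohexane ring passing out of its chair. The moving atoms are those of the ring, C9-C1-C3-C7-C2-C6, with the bond from C6 back to C9 closing the loop. C9 carries C8 with its two phenol rings, while C7, across the ring from C9, carries both bromine atoms, Br4 and Br5. The energies and coordinates were taken from a neural network potential named OrbMol v2. No bond forms or breaks along the path, and the start and end share the same drawing. The drawing leaves the three-dimensional arrangement open. How do C8, Br4 and Br5 point in the starting chair? The chair is the one in which C8 on C9 is equatorial, Br4 on C7 is equatorial and Br5 on C7 is axial. Is this chair the lower of the two? Whether this chair is the lower of the two was not computed. What form does the ring reach as it moves? The two minima are a chair and a boat-like form. How deep is the ring's fold at each of the three points? The ring's puckering amplitude goes from 0.56 Å in the chair to 0.56 Å at the top of the barrier and to 0.73 Å in the boat-like form. What does the passage cost in energy? The measure is gas-phase electronic energy, from the first minimum. On its way out of the chair, the ring crosses a barrier of 12.3 kcal/mol. The barrier rests on one starting conformer. The end lies 7.9 kcal/mol above the start. The potential was fitted to ωB97M-V in def2-TZVPD. The boat-like form is held by a return barrier of 4.4 kcal/mol. This is the first leg of a ring inversion; the way on to the other chair was not computed.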